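Look at the drawing first: `N(CC#C)([C@H]1c2ccccc2[C@H](C1)OC(=O)C)C[C:8]#[CH:7].C1(CCCCC1)[N:5]=[N+:6]=[N-:2]>>CC(=O)O[C@@H]1c2c([C@@H](C1)N(CC#C)C[c:8]1[n:2][n:6][n:5](C3CCCCC3)[cH:7]1)cccc2`. The substrate has one amine nitrogen carrying two alkyne arms and a five-membered ring fused to a benzene ring, and that five-membered ring also holds an acetate. Only the arm with C7 and C8 changes in the drawing. C7 is the terminal alkyne carbon with its hydrogen, and C8 is its neighbour, joined to the methylene group on the amine nitrogen. The cyclohexyl azide holds a chain of three nitrogens: N5 carries the cyclohexyl ring, N6 sits in the middle and N2 is the end atom. Between the two sides, C7-N5 and C8-N2 form. The product carries a new ring of five atoms, three of them nitrogen, and the second alkyne arm stands untouched. The drawing shows a cycloaddition of an azide to a terminal alkyne that gives the 1,4-triazole.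

The forecaster was given the structures, the bonds that change, the method and what was asked, but no number. The forecaster judged that neither partner was activated. It reasoned that the aminomethyl group on the alkyne would do little to the frontier orbitals. The forecaster assumed that the cyclohexyl group on the azide was a plain donor. The cost of the barrier should mostly go into bending the azide and the alkyne out of linearity. Contact between the cyclohexyl ring and the substrate should pull the barrier down slightly in the gas phase.

For the transition state the forecaster expected both forming bonds to be long. The cyclohexyl group on N5 should make that nitrogen approach less readily. The end nitrogen N2 should be freer and somewhat more advanced in bonding, even with the substituent on C8. The forecaster concluded that C8-N2 would be slightly shorter than C7-N5.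

Now to the computed structures. The structures and energies stem from OrbMol v2 (a neural network potential). The potential was trained to match ωB97M-V/def2-TZVPD. A small network taught on related steps at the potential's target DFT level corrected both geometries and energies. Gas-phase electronic energy is meant, counted from the separated molecules. For the overall change, the computation returns an energy of reaction of -75.2 kcal/mol between the isolated, relaxed molecules of both sides. The climb to the saddle point comes out as a 16.3 kcal/mol barrier. The blind forecast of 19.0 kcal/mol for the barrier was 2.7 kcal/mol too high. One starting conformer stands behind the barrier.

Next, the bonds themselves. GFN2-xTB provided both the charges and the Wiberg bond orders. The two new bonds appear in the optimised saddle point with a bond order of 0.28 for C7-N5 in the transition state and a bond order of 0.26 for C8-N2. The alkyne part of that structure has a bond order of 2.57 for C7-C8. Along the azide chain stand a bond order of 1.46 for N5-N6 and a bond order of 2.10 for N6-N2.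

Now the distances. The product has C7-N5 of length 1.35 Å at the end of the path and C8-N2 at 1.36 Å in the path's last minimum. The transition state has C7-N5 measuring 2.09 Å. The forecast of 2.21 Å for C7-N5 was 0.12 Å too long. For the other new bond, the same structure has C8-N2 at 2.17 Å at the saddle point. The forecast of 2.11 Å for C8-N2 was 0.06 Å too short. The guess that C8-N2 would be shorter than C7-N5 in the transition state did not hold.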